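`N#CC[N:1]1[C:4](=[O:2])[C:6](=[O:3])[CH:7]=[C:5]1c1ccccc1`

N1-C4 and C4-C6 are the two bonds that have to break in `N#CC[N:1]1[C:4](=[O:2])[C:6](=[O:3])[CH:7]=[C:5]1c1ccccc1>>N#CC/[N:1]=[C:5](\c1ccccc1)[CH:7]=[C:6]=[O:3].[C-:4]#[O+:2]`, and no two atoms that stand apart on the left are joined on the right. The step drawn here, read from left to right, is a loss of carbon monoxide from a pyrrole-2,3-dione to an imidoylketene.

What is the molecule on the left? The reactant `N#CC[N:1]1[C:4](=[O:2])[C:6](=[O:3])[CH:7]=[C:5]1c1ccccc1` holds a ring of five atoms. In it N1 is bonded to C4 and to C5, C4 to C6, C6 to C7, and C5 to C7 by a double bond. C4 carries O2 and C6 carries O3, each by a double bond, and the two carbonyl carbons C4 and C6 are bonded directly to each other.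

What sits at these atoms beyond the ring? N1 bears a cyanomethyl group, a methylene carbon joined to the cyano group. C5 bears a phenyl ring, and C7 bears one hydrogen. C4 and C6 bear no hydrogen.

What becomes of C4? It forms a small molecule with O2, `[C-:4]#[O+:2]`, with nothing else attached. C4-O2, a double bond on the left, is drawn here as a triple bond, with a negative formal charge on C4 and a positive formal charge on O2.

What is the larger molecule on the right? The imidoylketene `N#CC/[N:1]=[C:5](/[CH:7]=[C:6]=[O:3])c1ccccc1` is an open chain, and N1 now has two neighbours, C5 and the methylene carbon. N1-C5 rises to a double bond. C7-C5 drops to a single bond. C6-C7 rises to a double bond, and C6 now carries two double bonds, one to C7 and one to O3.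

Electronic energies in the gas phase are used throughout; only the level of the energy changes: the geometries are those of B3LYP-D3(BJ)/def2-SVP; reaction energies are differences between the separate, relaxed molecules of the two sides. From B3LYP-D3(BJ)/def2-SVP to B3LYP-D3(BJ)/def2-TZVP this step's reaction energy goes from 38.7 kcal/mol to 28.7 kcal/mol: a shift of -10.0 kcal/mol. Over 226 counted steps of this class, shifts run from -9.6 kcal/mol to -8.5 kcal/mol in eight cases of ten, with a median of -9.1 kcal/mol; this step, one of those counted, lies under that span. For a further step of this class, the class's rule gives its reaction energy at B3LYP-D3(BJ)/def2-TZVP as the one at B3LYP-D3(BJ)/def2-SVP less 9.1 kcal/mol, give or take 0.6 kcal/mol, that span's farthest reach from its median; it is the shift's spread that the margin measures: how near either level comes to the true value is another matter. On this step: 38.7 kcal/mol less 9.1 kcal/mol gives 29.6 kcal/mol, where B3LYP-D3(BJ)/def2-TZVP gives 28.7 kcal/mol; the difference, 0.9 kcal/mol, is outside the margin.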